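`CC(C)/[CH:7]=[S+:4]/[O-:9].c1csc([CH:2]=[CH2:8])n1`

The sulfine `CC(C)/[CH:7]=[S+:4]/[O-:9]` carries an isopropyl group on C7 and has oxygen O9 on sulfur S4, and it is the same in both reactions. Its partner is an alkene with a substituent on C2 and a bare methylene end at C8. Two bonds form, C7-C2 and O9-C8, and in the same step C7-S4 drops to a single bond and C2-C8 drops to a single bond. The product `CC(C)[C@H:7]1[S:4][O:9][CH2:8][C@@H:2]1c1nccs1` is a five-membered ring of C7, S4, O9, C8 and C2. The two reactions differ in the group on C2: thiazol-2-yl in `C=Cc1nccs1`, formyl in `C=CC=O`. The varied group therefore stands directly on an atom that receives a new bond. Each transition state is exo, and the formyl member is also s-trans.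

The forecaster pictured C7 as the nucleophilic end of the sulfine. It reasoned that the decisive factor would be how strongly each alkene would accept electron density from that carbon. The formyl group was expected to pull down the unoccupied orbital of the alkene and to spread the charge developing at C2 onto its oxygen. The forecaster reasoned that the thiazol-2-yl ring would conjugate with the alkene but would be a much weaker acceptor. The forecaster concluded that the formyl member should have the lower barrier and guessed the size of the gap.

Barriers are counted from the separated molecules; unless something else is named they are given in electronic energy, in the gas phase, at ωB97M-V/def2-TZVP//B3LYP-D3(BJ)/def2-SVP. The blind forecast that the formyl member would have the lower barrier holds: the barrier in electronic energy above the separated molecules at ωB97M-V/def2-TZVP//B3LYP-D3(BJ)/def2-SVP in the gas phase for the thiazol-2-yl member, 17.9 kcal/mol, is higher than that for the formyl member, 16.1 kcal/mol. For the size of the difference, the blind forecast of 3.0 kcal/mol for the gap by which the formyl member would lie below the other, both barriers taken in electronic energy above the separated molecules at ωB97M-V/def2-TZVP//B3LYP-D3(BJ)/def2-SVP in the gas phase, came out 1.2 kcal/mol too large, which counts as a hit. With thiazol-2-yl on C2 in place of formyl, the barrier in electronic energy above the separated molecules at ωB97M-V/def2-TZVP//B3LYP-D3(BJ)/def2-SVP in the gas phase of the thiazol-2-yl member lies 1.8 kcal/mol above that of the formyl member.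

Each transition state can now be read at C7-C2 and O9-C8, and at the atoms these bonds join. Bond orders are Wiberg bond orders in the IAO basis and charges are IAO charges, at B3LYP-D3(BJ)/def2-SVP. Across the pair, the two members are about the same in the C7-C2 distance, the O9-C8 distance, the charge on C7, the charge on O9 and the charge on C8, all at the transition state. The transition state is early in both members. On C2 itself, the atom that carries the varied group, the charge on C2 at the transition state of the formyl member, -0.24 e, is more negative than that at the transition state of the thiazol-2-yl member, -0.21 e. At the end of the step, with the ring closed, the reaction energy in electronic energy between the separate, relaxed molecules of the two sides at ωB97M-V/def2-TZVP//B3LYP-D3(BJ)/def2-SVP in the gas phase for the formyl member, -32.5 kcal/mol, is higher than that for the thiazol-2-yl member, -34.2 kcal/mol. Finally, the barrier in electronic energy above the separated molecules at B3LYP-D3(BJ)/def2-SVP in the gas phase for the formyl member, 4.2 kcal/mol, is lower than that for the thiazol-2-yl member, 5.6 kcal/mol.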